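Which bonds have to be made and broken in `C=CC[N+:8](=[CH2:9])[O-:6].C/[CH:3]=[CH:4]/C(F)(F)F>>C=CC[N:8]1[CH2:9][C@@H:3](C)[C@H:4](C(F)(F)F)[O:6]1`? Two bonds form, C9-C3 and O6-C4, and no bond breaks outright. C9-N8 drops to a single bond, and C3-C4 drops to a single bond as well. N8-O6 is drawn as a single bond on both sides of the arrow.

Now take the two partners one at a time. On the left stands the nitrone `C=CC[N+:8](=[CH2:9])[O-:6]`. Its three reacting atoms lie in a row: C9 is a methylene end, double-bonded to N8, and N8 is bonded to O6. N8 carries a formal positive charge and O6 a formal negative one. What else hangs on N8? An allyl group. Its double bond takes no part in the changes, and you can leave it aside.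

The second partner is the alkene `C/[CH:3]=[CH:4]/C(F)(F)F`, drawn trans. Its double bond runs between C3 and C4. C3 bears a methyl group and C4 bears a trifluoromethyl group, so the two ends of the alkene are different. Which end goes where? As drawn, the new bond from C9 goes to C3, the carbon with the methyl group, and the new bond from O6 goes to C4, the carbon with the trifluoromethyl group.

What do you get? The product is `C=CC[N:8]1[CH2:9][C@@H:3](C)[C@H:4](C(F)(F)F)[O:6]1`. Trace its ring: O6, N8, C9, C3, C4 and back to O6. That is a five-membered ring, an isoxazolidine. In it, N8 and O6 carry no formal charge, and the allyl group still stands on N8. C3 and C4 are stereocentres as drawn, one with the methyl group, the other with the trifluoromethyl group.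

And the saddle point between the two sides? At the transition state the reacting atoms form a ring of five atoms, and its shape is exo. Endo and exo go by the alkene's methyl group here, and not by its trifluoromethyl group. How high does the path reach there?

Energies are electronic, at B3LYP-D3(BJ)/def2-SVP; the barrier is counted from the complex of the two partners; each number in a solvent rests on single points at the gas-phase geometries and is set against the gas phase; 0.5 kcal/mol or less counts as about the same. The calculation finds a barrier of 16.2 kcal/mol in the gas phase. For acetonitrile, the conductor-like model raises the barrier by 0.3 kcal/mol; SMD lowers it by 0.6 kcal/mol: the first counts as about the same as in the gas phase. For toluene, the conductor-like model raises the barrier by 0.1 kcal/mol; SMD lowers it by 0.4 kcal/mol: both count as about the same as in the gas phase. Acetonitrile and toluene leave the barrier 0.2 kcal/mol apart, which counts as about the same, both in the conductor-like model. By charge is meant the IAO charge. The labelled atoms are C9, N8 and O6 of the nitrone and C3 and C4 of the alkene, where C9-C3 and O6-C4 form and C9-N8 and C3-C4 drop to single bonds. The labelled atoms bear 0.29 e less charge, whatever its sign, at the transition state than at the reactant end of the path. Of every 100 of the 7,221 steps computed alike whose labelled atoms bear over 0.10 e less charge, signs aside, at the transition state, acetonitrile in the conductor-like model lowers the barrier in 31, leaves it about the same in 37 and raises it in 32: this step is one of the 37 with about the same barrier; in SMD acetonitrile lowers this step's barrier.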